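`CC(C)(C)[C:2](C(=[OH+])[C:4](Cl)=[CH2:5])=[CH2:8]`

A tert-butyl group sits on C2 and a chlorine atom sits on C4 in the cation on the left of `CC(C)(C)[C:2](C(=[OH+])[C:4](Cl)=[CH2:5])=[CH2:8]>>CC(C)(C)[C:2]1=C(O)[C+:4](Cl)[CH2:5][CH2:8]1`. The step drawn here, read from left to right, is a Nazarov cyclisation.

The reactant is an open-chain cation, a protonated ketone. Its central carbon is double-bonded to an oxygen atom that holds one hydrogen and the formal positive charge. Two alkenyl arms flank this central carbon. On one side stands C2, which bears the tert-butyl group and is double-bonded to the methylene carbon C8. On the other side stands C4, which bears the chlorine atom and is double-bonded to the methylene carbon C5. The atoms C5 and C8 are the two ends of a chain of five carbons: C8, C2, the central carbon, C4 and C5. A bond between these two ends therefore closes a five-membered carbocycle, with the tert-butyl group, the chlorine atom and the oxygen atom as substituents on the ring.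

The bond that forms is C5-C8, the one new carbon-carbon bond of the step. C5-C4 drops to a single bond, and C2-C8 drops to a single bond.

The product is the five-membered ring closed by that bond, with C5 and C8 now adjacent methylene groups. A ring double bond links the carbon bearing the tert-butyl group to the central carbon, which now carries a neutral hydroxyl group. C4 bears the chlorine atom and the formal positive charge.

Both barriers count from the reactant at its lowest located minimum, at B3LYP-D3(BJ)/def2-SVP in the gas phase, with geometries and harmonic frequencies of that level; in this class one molecule passes through the saddle point. Added here is the change in zero-point energy, the energy that a molecule's vibrations keep even at absolute zero. 11.4 kcal/mol in electronic energy, 10.9 kcal/mol with zero-point energy: a correction of -0.5 kcal/mol. Four in five of 133 counted reactions of the class show a correction from -1.0 kcal/mol to -0.5 kcal/mol, median -0.8 kcal/mol. What to try on a further reaction of the class: take off 0.8 kcal/mol, allow a margin of 0.3 kcal/mol; at least four cases in five stayed inside that. What the median correction gives here, 10.6 kcal/mol, misses the computed 10.9 kcal/mol by 0.3 kcal/mol: inside the margin.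

How often such an estimate holds was counted on some computed cases of the class; for further cases it may hold less often.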